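Student: What comes apart when this ring carboxylate gives off carbon dioxide?

Tutor: Two bonds have to break in `O=C(c1ccc2[c:4]([C:3](=[O:6])[O-:7])[n:9][o:1][c:8]2c1)C(F)(F)F>>[O:6]=[C:3]=[O:7].O=C(c1ccc([C:4]#[N:9])[c:8]([O-:1])c1)C(F)(F)F`: C3-C4, which ties the carboxylate carbon to the ring, and N9-O1, which lies in the five-membered ring. The step drawn here, read from left to right, is a Kemp decarboxylation, in which a 1,2-benzisoxazole-3-carboxylate loses carbon dioxide as the N-O bond breaks, drawn as one step.

Let us read the left side atom by atom. C3 carries O6 and O7, with the negative charge drawn on O7, and C3 stands on C4. The five-membered ring runs through C4, N9, O1, C8 and one unlabelled carbon, and C8 and that unlabelled carbon are shared with the six-membered ring. That six-membered ring also carries a ketone group with a trifluoromethyl end.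

Now the right side. C3 has left the ring and stands between O6 and O7 as carbon dioxide, and O7-C3 rises to a double bond. C4-N9 rises to a triple bond, the cyano group. O1 stays on C8 and now bears the negative charge as drawn. The five-membered ring is gone, and the cyano group and O1 stand on neighbouring carbons of the six-membered ring. The ketone group is drawn alike on both sides. Keep that count in mind as well: one negative charge on the left, one on the right.

Now we can walk along the path, with two conventions to carry with us. To begin with, what follows is electronic energy at B3LYP-D3(BJ)/ma-def2-SVP (with p functions on hydrogen) in a conductor-like polarizable continuum model of acetonitrile, with each barrier counted from the minimum at the reactant end of the path, wherever nothing else is named; the geometries were optimised in that medium too. As for the bonds, the bond orders are of Wiberg's kind, in the IAO basis and the charges are IAO charges. The path runs in one stage. C3-C4 and N9-O1 are the two bonds to keep your eye on from here. At 1% of the stretch of the path in which the bonds change, the electronic energy at B3LYP-D3(BJ)/ma-def2-SVP (with p functions on hydrogen) in a conductor-like polarizable continuum model of acetonitrile is 3.7 kcal/mol above the minimum at the reactant end of the path, with C3-C4 at 1.56 Å (bond order 0.87), N9-O1 at 1.46 Å (0.99).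

Where does the transition state lie? The transition state is reached at 55% of the stretch of the path in which the bonds change. How far have the two breaking bonds changed at that point? The two breaking bonds have made 55% of their change in bond order at the transition state, on average: by that measure (under 40% early, over 60% late) it is central; where it lies on the way, in per cent of the stretch, is another measure. Back to C3-C4 and N9-O1, now at that very point. At 55% of the stretch of the path in which the bonds change, the electronic energy at B3LYP-D3(BJ)/ma-def2-SVP (with p functions on hydrogen) in a conductor-like polarizable continuum model of acetonitrile is 20.0 kcal/mol above the minimum at the reactant end of the path, with C3-C4 at 1.81 Å (bond order 0.50), N9-O1 at 2.08 Å (0.38). The point at 55% of that stretch is not the path's end: its energy stands 45.0 kcal/mol above the minimum at the product end of the path. For the step as drawn, the calculation finds a reaction energy of -25.0 kcal/mol in electronic energy between the minima at the two ends of the path at B3LYP-D3(BJ)/ma-def2-SVP (with p functions on hydrogen) in a conductor-like polarizable continuum model of acetonitrile.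

How high is the barrier of this step? The molecule has to cross a barrier of 20.0 kcal/mol in electronic energy above the minimum at the reactant end of the path at B3LYP-D3(BJ)/ma-def2-SVP (with p functions on hydrogen) in a conductor-like polarizable continuum model of acetonitrile. Beside it stands a barrier of 27.6 kcal/mol in electronic energy above the minimum at the reactant end of the path at ωB97M-V/def2-TZVP//B3LYP-D3(BJ)/ma-def2-SVP (with p functions on hydrogen) in a conductor-like polarizable continuum model of acetonitrile.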